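The flavone-like core, its methylated nitrogen ring, the thioether chain and the acylated nitrogen stay as drawn on both sides of this step. The molecule is drawn here: `CN1CC=C(c2c(O)cc(O)c3c(=O)cc(-c4ccc(SCCC(=O)N[O:7][C@@H:1]5[O:4][CH2:2][CH2:3][CH2:5][CH2:6]5)cc4)oc23)CC1` No bond forms or breaks: this is a tetrahydropyran ring leaving its chair. The moving part is the ring C1-C6-C5-C3-C2-O4, in which C1 bonds to both O4 and O7, and O7 bonds in turn to the acylated nitrogen. The chair is the one in which O7 on C1 is axial. The ring starts as a chair and ends as a twist-boat.

Before any calculation, the forecaster treated the saturated cyclic ether as an ordinary chair-to-twist-boat passage, in which one end of the ring must flatten and eclipse neighbouring bonds, and it weighed the stiffness from the shorter carbon-oxygen bonds around O4 against the eclipsing removed by a ring atom bearing no hydrogens. It therefore expected a barrier near that of the parent carbocycle, with the twist-boat partway up. It took O7 on C1 as the decisive group, an electronegative oxygen further drawn on by the acylated nitrogen, which makes C1 acetal-like. In its reading, a lone pair on O4 antiperiplanar to C1-O7 stabilises the starting chair, and distorting the torsion about O4-C1 weakens that overlap, raising barrier and end point a little, while the twist-boat partly recovers it. It allowed the amide hydrogen a faint lean toward O4, a contact the twist-boat could probably keep. It saw little steric relief to offset this, as an oxygen in that position has only small contacts with hydrogens across the ring. The thioether chain and the flavone-like core it set aside as remote spectators.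

The medium is the gas phase, the energy electronic, the zero the starting minimum. OrbMol v2, a neural network potential taught on ωB97M-V/def2-TZVPD results, gave the structures and energies; only one starting conformer was followed. The ring makes a climb of 8.0 kcal/mol to the saddle point. The step ends 3.6 kcal/mol above where it began. The twist-boat faces a return barrier of 4.4 kcal/mol. At the top the ring's puckering amplitude comes to 0.56 Å; it is 0.55 Å in the chair and 0.76 Å in the twist-boat. On the barrier the forecaster said 10.8 kcal/mol, which is 2.8 kcal/mol too high. On end minus start the forecaster said 6.3 kcal/mol, which is 2.7 kcal/mol too high. Other ways out of this chair, and the other chair, were not computed.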